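`C[C:6](=[O:2])[N:3](c1cccc(F)c1)[SiH3:7]>>C/[C:6]([O:2][SiH3:7])=[N:3]\c1cccc(F)c1`

`C[C:6](=[O:2])[N:3](CC#N)[SiH3:7]>>C/[C:6]([O:2][SiH3:7])=[N:3]\CC#N`

Read from left to right, both reactions drawn here are of one class: each is a 1,3-shift of a silyl group from nitrogen to oxygen.

The 3-fluorophenyl member and the cyanomethyl member share one reacting core: an amide nitrogen, N3, bound to the carbonyl carbon C6 of an acetyl group and to the silicon Si7 of a silyl group. The carbonyl oxygen O2 stands on C6, and Si7 carries three hydrogens. In both reactions the Si7-O2 bond forms and the Si7-N3 bond breaks. In the same step the N3-C6 bond rises to a double bond and the C6-O2 bond drops to a single bond. The one group that is changed is the third substituent on N3, which is itself an atom that gives up its bond to silicon. In the 3-fluorophenyl member this substituent is a benzene ring bound to N3 through a ring carbon, with a fluorine atom meta to that carbon. In the cyanomethyl member it is a methylene carbon bound to N3 and bearing a cyano group. Each product is a silyl imidate: C6 keeps its methyl group, O2 bears the silyl group, and N3 keeps the changed substituent.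

Two barriers that lie 1.0 kcal/mol or less apart count as too close to call; both media use one set of geometries, optimised in the gas phase; a barrier means, for both members, the height above the reactant at its lowest located minimum; all barriers here are electronic energies from one level, B3LYP-D3(BJ)/def2-SVP. The 3-fluorophenyl member comes to a barrier of 12.2 kcal/mol in the gas phase, the cyanomethyl member to one of 14.0 kcal/mol: the two lie 1.8 kcal/mol apart, and the 3-fluorophenyl member has the lower barrier. For the 3-fluorophenyl member the barrier in a conductor-like polarizable continuum model of toluene is 12.3 kcal/mol, for the cyanomethyl member it is 14.3 kcal/mol; between the two lies a gap of 2.0 kcal/mol, the 3-fluorophenyl member being the lower. Going from the gas phase to the conductor-like model of toluene, the barrier of the 3-fluorophenyl member moves by +0.1 kcal/mol, that of the cyanomethyl member by +0.3 kcal/mol; the cyanomethyl member's barrier less the 3-fluorophenyl member's makes a gap of +1.8 kcal/mol before the change and of +2.0 kcal/mol after, a move of 0.2 kcal/mol. With 244 pairs of 171 reactions of this class counted, the median size of a barrier's move is 0.4 kcal/mol, that of a gap's move 0.1 kcal/mol; 0.3 kcal/mol or less is the move of eight gaps in ten; among the 162 pairs with a called gap in the gas phase the order is the same in the conductor-like model of toluene for 155, the other way round for none and too close to call for 7; this pair is among those counted. When a further pair of the class is taken up, the gap in the gas phase stands for the gap in the conductor-like model of toluene, give or take 0.3 kcal/mol in eight cases of ten; the barriers themselves move at least twice as far: 0.4 kcal/mol in the median against 0.1 kcal/mol; these numbers are on the change of medium alone, not on how true the continuum model is. With 0.2 kcal/mol, the move of this pair's gap lies within the allowance of 0.3 kcal/mol; the 3-fluorophenyl member has the lower barrier in the gas phase and in the conductor-like model of toluene alike: the order holds.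

How often such an estimate holds was counted on some computed cases of the class; for further cases it may hold less often.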